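`CC[c:6]1o[cH:3][cH:8][cH:5]1.C/[N:9]=[CH:7]/c1ccoc1`

If the 3-furyl group on C7 of the imine is swapped for a cyclopropyl group, what happens to the barrier of this cycloaddition?

Let us start with what both reactions share. Both begin from the same furan, `CC[c:6]1o[cH:3][cH:8][cH:5]1`, with an ethyl group on C6. Both bring it to a partner with a double bond between C7 and N9 and a methyl group on N9. The 3-furyl member is drawn as `CC[c:6]1o[cH:3][cH:8][cH:5]1.C/[N:9]=[CH:7]/c1ccoc1>>CC[C@:6]12O[C@H:3]([CH:8]=[CH:5]1)[C@H:7](c1ccoc1)[N:9]2C`, and the cyclopropyl member as `CC[c:6]1o[cH:3][cH:8][cH:5]1.C/[N:9]=[CH:7]/C1CC1>>CC[C@:6]12O[C@H:3]([CH:8]=[CH:5]1)[C@H:7](C1CC1)[N:9]2C`.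

Read the labels across each arrow and you will find the same changes in both. Two bonds form, C3-C7 and C6-N9. C7-N9 drops to a single bond. In the furan ring, C3-C8 and C5-C6 drop to single bonds, and C8-C5 rises to a double bond. C3, C8, C5, C6, N9 and C7 make up a ring of six atoms in the product.

Now for the one difference. The varied group stands directly on C7, an atom that takes on a new bond. N9, the reacting atom next to C7, is one step away from the group. That leaves three questions. How high is the barrier in each member? How far has each new bond come at the transition state? Where does each reaction end?

Take the barrier to begin with. What follows is electronic energy at ωB97M-V/def2-TZVP on geometries from B3LYP-D3(BJ)/def2-SVP in the gas phase, with each barrier counted from the separated molecules, wherever nothing else is named. In the calculation, from the cyclopropyl member to the 3-furyl member the barrier in electronic energy above the separated molecules at ωB97M-V/def2-TZVP//B3LYP-D3(BJ)/def2-SVP in the gas phase goes down by 1.2 kcal/mol, from 31.9 kcal/mol to 30.7 kcal/mol.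

Now look inside the two transition states, and for that we need one more convention: bond orders are Wiberg bond orders in the IAO basis and charges are IAO charges, at B3LYP-D3(BJ)/def2-SVP. Begin with C3-C7, the bond that forms at the carbon carrying the varied group. How far has it come, and what charges sit on the reacting atoms? The two members are about the same in the share of its change in bond order that C3-C7 has made, the charge on C3, the charge on C6, the charge on C7 and the charge on N9, all at the transition state.

Then turn to C6-N9, the bond that forms at the neighbour of that carbon. The share of its change in bond order that C6-N9 has made at the transition state of the cyclopropyl member, 38%, is smaller than that at the transition state of the 3-furyl member, 45%.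

Taking the cyclopropyl member on its own, how do its two new bonds stand against each other? C3-C7 is further along than C6-N9 at the transition state of the cyclopropyl member. As for the position on the path, the transition state is central in both members.

Where does each reaction end? The reaction energy in electronic energy between the separate, relaxed molecules of the two sides at ωB97M-V/def2-TZVP//B3LYP-D3(BJ)/def2-SVP in the gas phase for the cyclopropyl member, -0.8 kcal/mol, and that for the 3-furyl member, -1.1 kcal/mol, are about the same.

Now look once more at the two barriers. The barrier in electronic energy above the separated molecules at B3LYP-D3(BJ)/def2-SVP in the gas phase for the cyclopropyl member, 29.4 kcal/mol, and that for the 3-furyl member, 29.2 kcal/mol, are about the same.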